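As drawn, the reactant `CC[S@:3](=O)[O:4][CH2:1][C:9]#[C:8]c1ccccc1Cl` carries an ethyl group and a doubly bonded oxygen on the sulfur S3, and S3 is also joined to O4. O4 leads to the methylene carbon C1, and C1 sits on the alkyne carbon C9. The other alkyne carbon, C8, bears an ortho-chlorophenyl ring. The product is `CC[S:3](=O)(=[O:4])[C:8](c1ccccc1Cl)=[C:9]=[CH2:1]`, in which S3 stands on C8, the aryl ring stays on C8, and C1 is the methylene end of an allene. Comparing the two structures, C8-S3 forms and C1-O4 breaks. C9-C1 rises to a double bond, O4-S3 rises to a double bond, and C8-C9 drops from a triple to a double bond. As drawn, from left to right, this step is a [2,3] rearrangement of a propargyl sulfinate to an allenyl sulfone.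

The open questions concern the saddle point. How long are the two reacting bonds there, how far has each come, and where does the structure lie between reactant and product? At this transition state the reacting atoms form a ring of five atoms. The optimised structure has a single imaginary frequency of 362i cm-1 and shows C8-S3 at 2.34 Å and C1-O4 at 1.92 Å at the transition state. For comparison, the path begins with a C1-O4 distance of 1.43 Å at the reactant end of the path and finishes with a C8-S3 distance of 1.83 Å at the product end of the path.

How far have these bonds changed? Here, the bond orders are of Wiberg's kind, in the IAO basis and the charges are IAO charges, at B3LYP-D3(BJ)/def2-SVP. C8-S3 stands at 40% of its change in bond order at the transition state, and C1-O4 stands at 53% of its change in bond order. The two forming and breaking bonds have made 46% of their change in bond order on average, and the calculation assigns a synchronicity of 0.86 at the transition state. The saddle point is central, and the path runs in one stage. What of the three-carbon chain? This structure has a C9-C1 bond order of 1.42 at the transition state and a C8-C9 bond order of 2.25.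

Where does charge move within the sulfur-oxygen unit? For the oxygen, the computed values are a charge of -0.56 e on O4 at the reactant end of the path and a charge of -0.72 e on O4 at the transition state. For the sulfur, they are a charge of 1.22 e on S3 at the reactant end of the path and a charge of 1.47 e on S3 at the transition state.

How high is the climb, and where does the step end? The setting, unless another is named: free energy (harmonic, 1 M), M06-2X/def2-TZVP//B3LYP-D3(BJ)/def2-SVP, the gas phase, with a barrier measured from the reactant at its lowest located minimum. The step has a 37.2 kcal/mol barrier in free energy (harmonic, 1 M) above the reactant at its lowest located minimum at M06-2X/def2-TZVP//B3LYP-D3(BJ)/def2-SVP in the gas phase. It closes with a -6.0 kcal/mol reaction energy in free energy (harmonic, 1 M) between the reactant and the product, each at its lowest located minimum at M06-2X/def2-TZVP//B3LYP-D3(BJ)/def2-SVP in the gas phase.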